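`CC(=O)OC[N+:2](=[CH2:8])[CH-:7]/[CH:5]=[C:4](/C)[CH3:1]`

How does H1 get from one end of this molecule to the other, and how high is the climb on the way: `CC(=O)OC[N+:2](=[CH2:8])[CH-:7]/[CH:5]=[C:4](/C)[CH3:1]>>CC(=O)OC[N:2]([CH3:8])/[CH:7]=[CH:5]\[C:4](C)=[CH2:1]`?

Start with the bonds that have to be made and broken. H1-C8 forms and H1-C1 breaks: one hydrogen leaves one carbon and arrives on another. Now read the rest of the reactant, `[CH2:8]=[N+:2]([CH-:7][CH:5]=[C:4](C)[CH3:1])COC(C)=O`. N2 carries the formal positive charge and is double-bonded to C8, a methylene end. C7, the neighbour of N2, carries the formal negative charge. C7 is joined to C5, C5 is double-bonded to C4, and C4 holds two methyl groups, one of which is C1 with H1 on it. N2 also bears a methylene group that links through oxygen to the ester group. Reading along the chain from C1, you pass C4, C5, C7 and N2 and arrive at C8.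

Now the product as drawn, `[CH2:1]=[C:4](C)/[CH:5]=[CH:7]\[N:2]([CH3:8])COC(C)=O`. C8 has become a methyl group on N2, and the formal charges are gone. C1-C4 rises to a double bond, and C5-C7 rises to a double bond. C4-C5 drops to a single bond, and N2-C8 drops to a single bond. So the drawing shows one hydrogen moved and the double bonds rearranged along the chain.

As drawn, from left to right, this step is a [1,6] shift of hydrogen from a methyl group, cis to the dipole on the far carbon of the vinyl group, to the methylene end of a vinyl azomethine ylide, giving an N-methyl-1-aminodiene.

What is open is the height of the climb, the place of the transition state and the energy of the whole step. For what comes now, energies are given in electronic energy at B3LYP-D3(BJ)/def2-SVP in the gas phase and a barrier is counted from the minimum at the reactant end of the path, unless something else is named. Also, by bond order is meant the Wiberg bond order in the IAO basis. Along the path the bonds change in one stage.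

Where does the transition state lie? 38% of the stretch of the path in which the bonds change lies before the transition state.

Now look at H1, between C1 and C8. 38% into the stretch of the path in which the bonds change, the electronic energy at B3LYP-D3(BJ)/def2-SVP in the gas phase stands at 2.4 kcal/mol above the minimum at the reactant end of the path; H1-C8 is 1.57 Å long (bond order 0.31), H1-C1 is 1.25 Å long (0.63).

How high is the climb? The calculation gives a 2.4 kcal/mol barrier above the minimum at the reactant end of the path, in electronic energy at B3LYP-D3(BJ)/def2-SVP in the gas phase. Beside it stands a 4.9 kcal/mol barrier above the minimum at the reactant end of the path, in electronic energy at ωB97M-V/def2-TZVP//B3LYP-D3(BJ)/def2-SVP in the gas phase.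

How far have the forming and breaking bonds changed at the transition state? The two forming and breaking bonds have made 29% of their change in bond order at the transition state, on average: by that measure (under 40% early, over 60% late) it is early; where it lies on the way, in per cent of the stretch, is another measure.

Then look again at H1-C8 and H1-C1. 97% into the stretch of the path in which the bonds change, the electronic energy at B3LYP-D3(BJ)/def2-SVP in the gas phase stands at 19.5 kcal/mol below the minimum at the reactant end of the path; H1-C8 is 1.10 Å long (bond order 0.88), H1-C1 is 1.93 Å long (0.06).

At 97% of that stretch the path is not yet at its end: the energy there lies 7.3 kcal/mol above the minimum at the product end of the path. The whole step comes to a -26.8 kcal/mol reaction energy between the minima at the two ends of the path, in electronic energy at B3LYP-D3(BJ)/def2-SVP in the gas phase.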